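We start from the drawing on the board, `C[B:4](C)[CH2:3]/[CH:6]=[CH:9]\C1CCC1>>C[B:4](C)[C@@H:9](C1CCC1)[CH:6]=[CH2:3]`, and read off what sits around the reacting atoms. On the left, B4 carries two methyl groups and is bonded to the methylene carbon C3. C3 is joined to C6, C6 is double-bonded to C9, and C9 bears the cyclobutyl ring. On the right, B4 sits on C9, which keeps the ring, and C3 has become the terminal carbon of a vinyl group. So B4-C9 forms and B4-C3 breaks, while C3-C6 rises to a double bond and C6-C9 drops to a single bond.

As drawn, from left to right, this step is a 1,3-borotropic shift of an allylboron compound.

From the structures one would expect the empty p orbital on boron to overlap with the pi system. The forecaster pictured a compact, four-centred transition state. The forecaster reasoned that the pi electrons being crossed would stabilise the electron-poor boron, and it concluded that this would ease the barrier. The forecaster thought the two methyl groups would mildly raise it by reducing the electrophilicity of boron. Two opposing effects should then decide the energy balance. The forecaster argued that boron on a primary carbon beside an internal alkene would normally be preferred. The forecaster reasoned that the cis alkene would carry a penalty that should ease once C9 became tetrahedral. The forecaster concluded that the lost alkene substitution would outweigh this relief and leave the product above the reactant.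

Before any energy goes on the board, we agree on how to count: barriers are counted from the reactant at its lowest located minimum; unless something else is named they are given in electronic energy, in the gas phase, at ωB97M-V/def2-TZVP//B3LYP-D3(BJ)/def2-SVP. The calculation arrives at a 14.3 kcal/mol barrier in electronic energy above the reactant at its lowest located minimum at ωB97M-V/def2-TZVP//B3LYP-D3(BJ)/def2-SVP in the gas phase. On the height of the saddle point, the blind forecast of 14.0 kcal/mol for the barrier in electronic energy above the reactant at its lowest located minimum at ωB97M-V/def2-TZVP//B3LYP-D3(BJ)/def2-SVP in the gas phase lies 0.3 kcal/mol under the calculated value and counts as a hit.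

Now we walk through the kinds of energy. Zero-point energy is the vibrational energy that a molecule keeps even in its lowest vibrational state. With that term included, we write down a 15.2 kcal/mol barrier in electronic energy with zero-point energy above the reactant at its lowest located minimum at ωB97M-V/def2-TZVP//B3LYP-D3(BJ)/def2-SVP in the gas phase. Next on the board stands a 14.1 kcal/mol barrier in enthalpy above the reactant at its lowest located minimum at ωB97M-V/def2-TZVP//B3LYP-D3(BJ)/def2-SVP in the gas phase. Then we come to an 18.4 kcal/mol barrier in free energy (harmonic, 1 atm) above the reactant at its lowest located minimum at ωB97M-V/def2-TZVP//B3LYP-D3(BJ)/def2-SVP in the gas phase. Going from electronic energy to free energy (harmonic, 1 atm) at B3LYP-D3(BJ)/def2-SVP in the gas phase raises the barrier, counted from the reactant at its lowest located minimum, by 4.1 kcal/mol. Now the low modes get their own treatment, and we have a 16.8 kcal/mol barrier in free energy (low modes after Grimme, 1 atm) above the reactant at its lowest located minimum at ωB97M-V/def2-TZVP//B3LYP-D3(BJ)/def2-SVP in the gas phase. Going from electronic energy to free energy (low modes after Grimme, 1 atm) at B3LYP-D3(BJ)/def2-SVP in the gas phase raises the barrier, counted from the reactant at its lowest located minimum, by 2.5 kcal/mol. The standard state is the last thing we vary here, with an 18.4 kcal/mol barrier in free energy (harmonic, 1 M) above the reactant at its lowest located minimum at ωB97M-V/def2-TZVP//B3LYP-D3(BJ)/def2-SVP in the gas phase. Its low-mode counterpart is a 16.8 kcal/mol barrier in free energy (low modes after Grimme, 1 M) above the reactant at its lowest located minimum at ωB97M-V/def2-TZVP//B3LYP-D3(BJ)/def2-SVP in the gas phase.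

Let us keep the geometries and change the method instead. On the geometries optimised at B3LYP-D3(BJ)/def2-SVP, the saddle point's and those of the minima on both sides, the barrier in electronic energy above the reactant at its lowest located minimum in the gas phase comes to 17.0 kcal/mol at B3LYP-D3(BJ)/def2-SVP, 17.1 kcal/mol at B3LYP-D3(BJ)/6-31G(d), 12.6 kcal/mol at M06-2X/def2-TZVP, 15.5 kcal/mol at ωB97X-D/def2-TZVP and 14.3 kcal/mol at ωB97M-V/def2-TZVP. We take the three changes one at a time, beginning with the basis set. In electronic energy in the gas phase, the change from B3LYP-D3(BJ)/def2-SVP to B3LYP-D3(BJ)/6-31G(d)//B3LYP-D3(BJ)/def2-SVP moves the barrier, counted from the reactant at its lowest located minimum, by 0.1 kcal/mol, which counts as about the same. The second change brings in another functional. In electronic energy in the gas phase, the change from B3LYP-D3(BJ)/def2-SVP to M06-2X/def2-TZVP//B3LYP-D3(BJ)/def2-SVP lowers the barrier, counted from the reactant at its lowest located minimum, by 4.4 kcal/mol. The third change brings in one more. In electronic energy in the gas phase, the change from B3LYP-D3(BJ)/def2-SVP to ωB97X-D/def2-TZVP//B3LYP-D3(BJ)/def2-SVP lowers the barrier, counted from the reactant at its lowest located minimum, by 1.5 kcal/mol.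

Where does the step lead? We note a reaction energy in electronic energy between the minima at the two ends of the path at ωB97M-V/def2-TZVP//B3LYP-D3(BJ)/def2-SVP in the gas phase that comes to 1.9 kcal/mol. The separated molecules have a reaction energy in electronic energy between the separate, relaxed molecules of the two sides at ωB97M-V/def2-TZVP//B3LYP-D3(BJ)/def2-SVP in the gas phase that comes to 1.9 kcal/mol. The geometry's own method has a reaction energy in electronic energy between the minima at the two ends of the path at B3LYP-D3(BJ)/def2-SVP in the gas phase that comes to 2.8 kcal/mol. The blind forecast of 2.0 kcal/mol for the reaction energy in electronic energy between the separate, relaxed molecules of the two sides at ωB97M-V/def2-TZVP//B3LYP-D3(BJ)/def2-SVP in the gas phase lies 0.1 kcal/mol over the calculated value and counts as a hit.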